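Bonds to make and break, read from the drawing `C[Si-:9](C)[S@@H+:8]CCc1cc(F)cc(F)c1>>C[SiH:9](C)[S:8]CCc1cc(F)cc(F)c1`: Si9-H8 forms and S8-H8 breaks. The step drawn here, read from left to right, is a shift of a hydrogen from sulfur to silicon in the Lewis adduct of a silylene with a single thiol molecule, the second half of the insertion into the S-H bond, computed in the gas phase.

On the left stands `C[Si-:9](C)[S@@H+:8]CCc1cc(F)cc(F)c1`, a single molecule with a formal minus charge on Si9 and a formal plus charge on S8. Of the two reacting heavy atoms, only S8 holds a hydrogen, H8. Si9 has three bonds as drawn, and S8 has three as well. Si9 carries two methyl groups. S8 carries a two-carbon chain that ends in a benzene ring with two fluorine atoms, each meta to the chain.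

On the right stands `C[SiH:9](C)[S:8]CCc1cc(F)cc(F)c1`, again a single molecule, made of the same atoms, with a formal charge on neither Si9 nor S8. The former H8 sits on Si9, which has four bonds as drawn, and S8 has two bonds and holds no hydrogen. S8 and Si9 are neighbours in the drawing on both sides, and H8 is the one atom that changes partner. The left drawing gives S8 a defined configuration; the right drawing gives it none.

Geometries, harmonic frequencies and energies are all computed at B3LYP-D3(BJ)/def2-SVP in the gas phase; each reaction energy is the difference between the reactant and the product, each at its lowest located minimum: what the product side has, less what the reactant side has; throughout this class one molecule becomes another. The correction of this step is +1.0 kcal/mol: its reaction energy is -54.7 kcal/mol in electronic energy and -53.7 kcal/mol with zero-point energy. Every vibration keeps some energy even at absolute zero, its zero-point energy, and the correction is the change of that energy; the number of molecules stays the same, so no free motion is traded for vibration: the correction comes from vibrations that have grown stiffer or softer. Whatever the class, over 17,607 computed steps in which one molecule becomes another, the largest with 26 non-hydrogen atoms, the correction has a median of 0.0 kcal/mol, and four in five lie between -0.9 kcal/mol and +1.9 kcal/mol; for any such step of a class not counted here the rule by the count of molecules lets the electronic reaction energy stand as the estimate; margin 1.9 kcal/mol. Counting this class alone, 141 steps give a median correction of +0.8 kcal/mol, four in five between +0.7 kcal/mol and +1.0 kcal/mol; this step lies at the upper end of that range. On a further step of the class the estimate of the reaction energy with zero-point energy is its electronic reaction energy plus 0.8 kcal/mol, with a margin of 0.2 kcal/mol, and at least four in five of the counted corrections lie that near the median; a margin here is on the correction alone, not on the reaction energy's own accuracy. Here the rule by the count of molecules leaves -54.7 kcal/mol as it stands, and the calculation gives -53.7 kcal/mol: a gap of 1.0 kcal/mol, inside that rule's margin of 1.9 kcal/mol. The class's rule, worked likewise: -54.7 kcal/mol plus 0.8 kcal/mol gives -53.9 kcal/mol, and that lies 0.2 kcal/mol from the computed -53.7 kcal/mol, inside the class's margin of 0.2 kcal/mol; of the two the class's rule lands nearer.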